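A: In `CO[C:2](=O)[C@@:9]1(C)[CH:1]=[CH:4][C:8]([N+](=O)[O-])=[CH:6]1>>CO[C:2](=O)[C@H:6]1[C:9](C)=[CH:1][CH:4]=[C:8]1[N+](=O)[O-]`, C9 on the left carries a methyl group and the ester group, which is attached through its carbonyl carbon C2. Its ring neighbour C6 carries one hydrogen, and C8, the next ring atom along, carries the nitro group. On the right, C6 holds the ester group and its hydrogen, C9 holds the methyl group, and C8 still holds the nitro group.

B: Which bonds have to change?

A: C2-C9 breaks and C2-C6 forms. C9-C1 rises to a double bond, C8-C4 rises to a double bond, C6-C8 drops to a single bond, and C4-C1 drops to a single bond. Both drawn molecules hold a five-membered ring. C9 and C6 are bonded to each other, so the ester group passes to the adjacent ring atom.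

B: What class of step is that?

A: As drawn, from left to right, this step is a [1,5]-sigmatropic shift of an acyl group around a cyclopentadiene ring.

B: Where do the geometries come from?

A: The saddle point and the minima on both sides were optimised at B3LYP-D3(BJ)/def2-SVP. Every other level here is a single point on those geometries.

B: Then three questions are open. How high is the barrier at the geometry's own level? What does each other level give for it? And how far does each stand from the geometry's own level?

A: What follows is electronic energy at B3LYP-D3(BJ)/def2-SVP in the gas phase wherever nothing else is named, with each barrier counted from the reactant at its lowest located minimum. The calculation gives a barrier of 25.5 kcal/mol in electronic energy above the reactant at its lowest located minimum at B3LYP-D3(BJ)/def2-SVP in the gas phase. The first single point brings a barrier of 25.3 kcal/mol in electronic energy above the reactant at its lowest located minimum at B3LYP/6-31G(d)//B3LYP-D3(BJ)/def2-SVP in the gas phase. Next comes a barrier of 24.6 kcal/mol in electronic energy above the reactant at its lowest located minimum at PBE0-D3(BJ)/def2-TZVP//B3LYP-D3(BJ)/def2-SVP in the gas phase. Another single point yields a barrier of 26.3 kcal/mol in electronic energy above the reactant at its lowest located minimum at M06-2X/6-311+G(d,p)//B3LYP-D3(BJ)/def2-SVP in the gas phase. The remaining one yields a barrier of 27.7 kcal/mol in electronic energy above the reactant at its lowest located minimum at ωB97X-D/6-311+G(d,p)//B3LYP-D3(BJ)/def2-SVP in the gas phase.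

B: Now the reaction energies. What lies between the two ends of the step?

A: The step comes with a -7.1 kcal/mol reaction energy in electronic energy between the reactant and the product, each at its lowest located minimum at B3LYP-D3(BJ)/def2-SVP in the gas phase. Beside it stands a -7.0 kcal/mol reaction energy in electronic energy between the reactant and the product, each at its lowest located minimum at B3LYP/6-31G(d)//B3LYP-D3(BJ)/def2-SVP in the gas phase. Next comes a -6.8 kcal/mol reaction energy in electronic energy between the reactant and the product, each at its lowest located minimum at PBE0-D3(BJ)/def2-TZVP//B3LYP-D3(BJ)/def2-SVP in the gas phase. Then there is a -5.5 kcal/mol reaction energy in electronic energy between the reactant and the product, each at its lowest located minimum at M06-2X/6-311+G(d,p)//B3LYP-D3(BJ)/def2-SVP in the gas phase. The remaining single point yields a -6.0 kcal/mol reaction energy in electronic energy between the reactant and the product, each at its lowest located minimum at ωB97X-D/6-311+G(d,p)//B3LYP-D3(BJ)/def2-SVP in the gas phase.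

B: Back to the barrier, level by level, in that same order. What is the shift at the first single point?

A: Set against B3LYP-D3(BJ)/def2-SVP, B3LYP/6-31G(d)//B3LYP-D3(BJ)/def2-SVP moves the barrier, counted from the reactant at its lowest located minimum, by 0.2 kcal/mol, which counts as about the same, both in electronic energy in the gas phase.

B: And at the next one?

A: Set against B3LYP-D3(BJ)/def2-SVP, PBE0-D3(BJ)/def2-TZVP//B3LYP-D3(BJ)/def2-SVP moves the barrier, counted from the reactant at its lowest located minimum, by 0.9 kcal/mol, which counts as about the same, both in electronic energy in the gas phase.

B: The one after that?

A: Set against B3LYP-D3(BJ)/def2-SVP, M06-2X/6-311+G(d,p)//B3LYP-D3(BJ)/def2-SVP moves the barrier, counted from the reactant at its lowest located minimum, by 0.8 kcal/mol, which counts as about the same, both in electronic energy in the gas phase.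

B: And the remaining level?

A: Set against B3LYP-D3(BJ)/def2-SVP, ωB97X-D/6-311+G(d,p)//B3LYP-D3(BJ)/def2-SVP raises the barrier, counted from the reactant at its lowest located minimum, by 2.2 kcal/mol, both in electronic energy in the gas phase.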